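The question is which bonds change between the labelled atoms in `C[C:5](=O)[C@@:7]1(C)[CH:2]=[CH:6][C:9](c2ccccc2F)=[CH:1]1>>C[C:5](=O)[C@H:1]1[C:7](C)=[CH:2][CH:6]=[C:9]1c1ccccc1F`, and how high the barrier of this step stands. As drawn, the reactant is a five-membered carbocycle of C7, C2, C6, C9 and C1. C7 is its one saturated ring atom and its stereocentre: a quaternary carbon that bears a methyl group and an acetyl group. The carbonyl carbon of that acetyl group is C5, which is bound to the ring at C7 and also carries its own methyl group and its oxygen. On one side of C7 stands C1, a ring carbon with one hydrogen, doubly bonded to C9. C9 bears a phenyl ring with a fluorine ortho to the ring bond. On the other side of C7 stands C2, a ring carbon with one hydrogen, doubly bonded to C6, which also has one hydrogen and is singly bonded to C9. The step drawn here, read from left to right, is a [1,5]-sigmatropic shift of an acyl group around a cyclopentadiene ring. The acetyl group changes its ring atom from C7 to the neighbouring C1: C5-C7 breaks and C5-C1 forms. The other four changes lie within the ring. C7-C2 rises to a double bond, C9-C6 rises to a double bond, C1-C9 drops to a single bond, and C6-C2 drops to a single bond. In the product, the new double bonds are C7-C2, where C7 keeps its methyl group, and C9-C6, where C9 keeps the fluorophenyl group; C1 is the new saturated ring atom and stereocentre, and it bears the acetyl group and its hydrogen. Barriers from the reactant at its lowest located minimum, in electronic energy, in the gas phase, on geometries optimised at B3LYP-D3(BJ)/def2-SVP. At M06-2X/def2-TZVP this step's barrier is 18.7 kcal/mol, at ωB97M-V/def2-TZVP 20.6 kcal/mol: a move by +1.9 kcal/mol. In its class, 60 steps computed alike, the same change comes to +1.5 kcal/mol in the median and to between +1.1 kcal/mol and +1.9 kcal/mol in eight of ten: this step lies at the upper edge of that span. For a next step of this class computed alike: add the class's median to the barrier at M06-2X/def2-TZVP and allow for 0.4 kcal/mol: so near the sum came to the barrier at ωB97M-V/def2-TZVP in eight of ten or more of these steps. Tried on this step: 20.2 kcal/mol expected, 20.6 kcal/mol found at ωB97M-V/def2-TZVP: off by 0.4 kcal/mol, inside the allowance.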